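Let us read the drawing before anything else. The reactant `CC[N:2]1C[C@H:1]1[CH3:8]` is a three-membered ring of one nitrogen and two carbons. N2 carries an ethyl group, and its ring neighbour C1 carries one hydrogen and the methyl carbon C8. The remaining ring atom is a methylene carbon. In the product `CC[N+:2]1([CH3:8])C[CH-:1]1` the ring is still there, but C8 now sits on N2. Two bonds change between the two drawings: N2-C8 forms and C1-C8 breaks. N2 then has four substituents and a formal positive charge, and C1 keeps its hydrogen and bears a formal negative charge. C1, N2 and C8 are the reacting atoms, so the transition state holds a ring of three atoms.

What would we say from the drawings alone? The forecaster reasoned that a product with separated charges should lie high above the neutral reactant. It reasoned that nothing on C1 would help to carry the negative charge. The forecaster therefore expected a saddle point that looks like the product, and it expected a barrier beyond what a thermal reaction would tolerate. The forecaster pictured C8 bridging C1 and N2, and it expected the new bond to be the shorter of the two. The forecaster concluded that the forming bond should be the one further along.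

Now we turn to the geometry. How long are the two bonds to C8 at the saddle point? The calculation gives lengths of 1.77 Å for N2-C8 and 1.95 Å for C1-C8 at the transition state. For scale, it gives a C1-C8 distance of 1.50 Å in the reactant as the data set optimised it and an N2-C8 distance of 1.46 Å in the product as the data set optimised it. On the forming bond, the blind forecast of 1.95 Å for N2-C8 at the transition state came out 0.18 Å too long. On the breaking bond, the forecast of 2.05 Å for C1-C8 came out 0.10 Å too long, which counts as a hit.

How far has each bond come? A word on definitions: bond orders are Wiberg bond orders in the IAO basis and charges are IAO charges, at B3LYP-D3(BJ)/def2-SVP on the data set's geometries. The calculation gives an N2-C8 bond order of 0.53 at the transition state and a C1-C8 bond order of 0.46. In shares of the change, N2-C8 has made 54% of its change in bond order, and C1-C8 has made 57% of its change in bond order. On where that places the transition state, the saddle point is central. On which of the two has come further: the blind forecast that N2-C8 would be further along than C1-C8 at the transition state does not hold: at the transition state, C1-C8 and N2-C8 are about equally far along.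

Where does the charge sit? For the carbon that C8 is bonded to in the reactant, the calculation gives -0.02 e on C1 in the reactant as the data set optimised it and -0.32 e on C1 at the transition state. For the nitrogen it gives -0.28 e on N2 in the reactant as the data set optimised it and -0.17 e on N2 at the transition state. The vibrational analysis of the saddle point gives a single imaginary frequency of 874i cm-1.

Only now do we ask about heights. Our convention: energies are given in electronic energy at ωB97X-D3/def2-TZVP in the gas phase, unless something else is named, and a barrier is counted from the reactant as the data set optimised it. The energies at ωB97X-D3/def2-TZVP are those of the data set of Grambow, Pattanaik and Green; the set checked that the motion of the imaginary mode fits the bonds that change and reports no path followed down from the saddle point; bond orders, charges and any energy named at B3LYP-D3(BJ)/def2-SVP are ours, on the data set's geometries. How do the two sides compare? The calculation gives a reaction energy of 58.0 kcal/mol in electronic energy at ωB97X-D3/def2-TZVP in the gas phase (between the two sides as the data set optimised them). For the forward climb it gives a barrier of 113.6 kcal/mol in electronic energy at ωB97X-D3/def2-TZVP in the gas phase (above the reactant as the data set optimised it). For the way back it gives a 55.7 kcal/mol reverse barrier in electronic energy at ωB97X-D3/def2-TZVP in the gas phase (above the product as the data set optimised it). On the height of the forward climb, the blind forecast of 78.0 kcal/mol for the barrier in electronic energy at ωB97X-D3/def2-TZVP in the gas phase (above the reactant as the data set optimised it) came out 35.6 kcal/mol too low.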